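`[Pd+:5](<-[P:3](C)(c1ccccc1)C)(<-[OH:4][B-:2](O)(O)[c:6]1ccc(cc1)F)[c:1]1c(n(c2c1cc(-c1nc(C)c(C(=O)O)s1)cc2)CC(C)C)C`

One aryl ring, the indolyl, sits on Pd5 through C1. The other, the fluorophenyl ring, still hangs on B2 through C6. Here is the step: `[Pd+:5](<-[P:3](C)(c1ccccc1)C)(<-[OH:4][B-:2](O)(O)[c:6]1ccc(cc1)F)[c:1]1c(n(c2c1cc(-c1nc(C)c(C(=O)O)s1)cc2)CC(C)C)C>>[Pd:5](<-[OH:4][B:2](O)O)([c:6]1ccc(F)cc1)([c:1]1c2cc(-c3sc(c(n3)C)C(=O)O)ccc2n(c1C)CC(C)C)<-[P:3](C)(C)c1ccccc1`. The step is the transmetalation of an aryl boronate to palladium. Pd5 also holds P3 and O4, and O4 carries B2, which holds two further hydroxyl groups. The phosphine is dimethylphenylphosphine, bound through P3. The drawing leaves it out, but C6 bridges B2 and Pd5 from the start. That gives me a ring of Pd5, O4, B2 and C6. A neural network potential named OrbMol v2 provided energies and geometries. I begin with this one event. Only this step of the coupling was computed, starting from the bound boronate.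

The forecaster, with only the drawing in hand, saw a cationic palladium held by the strongly donating indolyl carbon, with the ipso carbon of the aryl group already leaning on the open site opposite the phosphine, so no ligand had to leave first. Boron looked electron-rich, its carbon bond polarised and ready to shift toward the electrophilic metal, and the forecaster pictured it relaxing into a neutral boric acid that stayed bound through O4. The para-fluorine seemed to matter little. The collapse of charge separation in the zwitterion was taken to help the step in the gas phase, while the weakly held O4 and the strained small ring were counted as the cost. From this the forecaster settled on a modest barrier and an exothermic step. The saddle point was pictured as early to central, with the palladium contact almost formed, since much of the approach had already happened, and the carbon-boron bond only partly stretched.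

Now the calculation. The potential aims to copy ωB97M-V with def2-TZVPD. I take the bonds first. The bond Pd5-C6 is completed, and C6-B2 is lost. In the form it leaves Pd5-C6 is 2.31 Å, at the saddle point 2.15 Å, in the form it reaches 2.04 Å. For the forming bond at the saddle point the forecast came to 2.22 Å, 0.07 Å too long. In the form it leaves C6-B2 is 1.66 Å, at the saddle point 2.02 Å. The guess of 1.85 Å for the breaking bond at the saddle point came out 0.17 Å too short. B2-O4 is 1.56 Å in the form it leaves, 1.47 Å at the saddle point and 1.40 Å in the form it reaches. In the form it leaves the angle Pd5-C6-B2 is 86°, at the saddle point 76°. In the form it leaves Pd5-P3 is 2.23 Å, at the transition state 2.29 Å, in the form it reaches 2.36 Å. Then I look around the metal. At the saddle point C6 stands opposite P3, and O4 opposite C1. At the transition state the angle P3-Pd5-C6 is 178°, in the form it reaches 178°. Now the energy. Barriers start from the starting minimum, as gas-phase electronic energy. The path crosses a saddle point 12.7 kcal/mol above the start. One starting conformer lies behind the barrier. The end lies at 0.1 kcal/mol against the start, which counts as level. The guess for the barrier, 10.0 kcal/mol, was 2.7 kcal/mol too low.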